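Which groups sit on the reacting atoms? One partner is `CO[C:8]1=[CH:5][CH:1]=[CH:7]C1`, a five-membered ring with a methoxy group on C8. C8 is double-bonded to C5, and C1 is double-bonded to C7. The single bond C5-C1 joins those two double bonds, and the ring's methylene carbon links C7 to C8. The other partner is `CC(=O)[C:9]#[CH:6]`: an acetyl group sits on C9, and C6, at the far end of the triple bond, carries a hydrogen.

What has to change? The step as drawn is `CO[C:8]1=[CH:5][CH:1]=[CH:7]C1.CC(=O)[C:9]#[CH:6]>>CO[C@:8]12C[C@H:7]([CH:1]=[CH:5]1)[CH:6]=[C:9]2C(C)=O`. C8-C9 and C7-C6 are the two new bonds. C5-C1 rises to a double bond, C8-C5 and C1-C7 drop to single bonds, and C9-C6 drops to a double bond. At the transition state the reacting atoms form a ring of six atoms.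

The step drawn here, read from left to right, is a Diels-Alder reaction with an alkyne as the dienophile.

Turning an acyl group about its bond to the alkyne carbon can give more than one saddle point, and only one of them is given here, so its barrier is not shown to be the lowest; in a check of twelve reactions of ester and ketone alkynes (b3lyp-d3bj with def2-svp, three starts each, one group turned) two or three were found, the next about as high as the lowest on ten.

How high should the barrier be, judged from the structures alone? The forecaster reasoned that the methoxy group would raise the occupied frontier orbital of the diene. It expected the ketone to make the alkyne a matched partner, and that match should pull the barrier down. The forecaster thought that a compact diene locked in its ring should help as well. An alkyne should be somewhat less reactive than a corresponding alkene, and the methoxy group should add some cost at C8.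

How much energy should the step release? The forecaster reasoned that turning an alkyne pi bond and a diene pi bond into two new sigma bonds should be strongly exothermic. It expected the bridged product to give some of that back.

What does the calculation say of the climb? What follows is electronic energy at ωB97M-V/def2-TZVP on geometries from B3LYP-D3(BJ)/def2-SVP in the gas phase, with each barrier counted from the separated molecules, wherever nothing else is named. The saddle point of this step has a barrier that comes to 12.7 kcal/mol in electronic energy above the separated molecules at ωB97M-V/def2-TZVP//B3LYP-D3(BJ)/def2-SVP in the gas phase. The blind forecast of 14.0 kcal/mol for the barrier in electronic energy above the separated molecules at ωB97M-V/def2-TZVP//B3LYP-D3(BJ)/def2-SVP in the gas phase was 1.3 kcal/mol too high, which counts as a hit.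

From where is the climb counted? The two partners also form a complex at the reactant end of the path, and that gives a second zero. From there the calculation has a barrier that comes to 18.3 kcal/mol in electronic energy above the complex of the two partners at ωB97M-V/def2-TZVP//B3LYP-D3(BJ)/def2-SVP in the gas phase. Counted from the complex of the two partners the barrier in electronic energy at B3LYP-D3(BJ)/def2-SVP in the gas phase is 8.3 kcal/mol higher than counted from the separated molecules. The depth of the complex is no sharp number here: in a double-zeta basis close partners borrow each other's basis functions, and that lowers both the complex and the transition state by a few kcal/mol against the separated molecules.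

What do other levels make of the same geometries? One set of structures, the saddle point and the minima on both sides as optimised at B3LYP-D3(BJ)/def2-SVP, gives a barrier in electronic energy above the separated molecules in the gas phase of 4.5 kcal/mol at B3LYP-D3(BJ)/def2-SVP, 12.8 kcal/mol at B3LYP/6-31G(d), 8.8 kcal/mol at M06-2X/6-31G(d), 2.8 kcal/mol at PBE0-D3(BJ)/def2-SVP and 12.7 kcal/mol at ωB97M-V/def2-TZVP. One shift at a time: set against B3LYP-D3(BJ)/def2-SVP, B3LYP/6-31G(d)//B3LYP-D3(BJ)/def2-SVP raises the barrier, counted from the separated molecules, by 8.3 kcal/mol; both barriers are in electronic energy in the gas phase. Next, set against B3LYP-D3(BJ)/def2-SVP, M06-2X/6-31G(d)//B3LYP-D3(BJ)/def2-SVP raises the barrier, counted from the separated molecules, by 4.3 kcal/mol; both barriers are in electronic energy in the gas phase. Then, set against B3LYP-D3(BJ)/def2-SVP, PBE0-D3(BJ)/def2-SVP//B3LYP-D3(BJ)/def2-SVP lowers the barrier, counted from the separated molecules, by 1.7 kcal/mol; both barriers are in electronic energy in the gas phase.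

Does a surrounding continuum move the saddle point's energy? The barrier, counted from the separated molecules, moves by 0.3 kcal/mol on the way from the gas phase into a conductor-like polarizable continuum model of acetonitrile, at B3LYP-D3(BJ)/def2-SVP, in electronic energy: the two values count as about the same. With the second model of that medium, the barrier, counted from the separated molecules, moves by 0.3 kcal/mol on the way from the gas phase into the SMD (solvation model based on density) continuum model of acetonitrile, at B3LYP-D3(BJ)/def2-SVP, in electronic energy: the two values count as about the same. Turning to the other medium, the barrier, counted from the separated molecules, moves by 0.0 kcal/mol on the way from the gas phase into a conductor-like polarizable continuum model of toluene, at B3LYP-D3(BJ)/def2-SVP, in electronic energy: the two values count as about the same. Finally, the barrier, counted from the separated molecules, moves by 0.8 kcal/mol on the way from the gas phase into the SMD (solvation model based on density) continuum model of toluene, at B3LYP-D3(BJ)/def2-SVP, in electronic energy: the two values count as about the same.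

Where does the step lead? The step ends with a reaction energy that comes to -35.5 kcal/mol in electronic energy between the separate, relaxed molecules of the two sides at ωB97M-V/def2-TZVP//B3LYP-D3(BJ)/def2-SVP in the gas phase. The blind forecast of -36.0 kcal/mol for the reaction energy in electronic energy between the separate, relaxed molecules of the two sides at ωB97M-V/def2-TZVP//B3LYP-D3(BJ)/def2-SVP in the gas phase was 0.5 kcal/mol too low, which counts as a hit. The path itself closes with a reaction energy that comes to -29.0 kcal/mol in electronic energy between the minima at the two ends of the path at ωB97M-V/def2-TZVP//B3LYP-D3(BJ)/def2-SVP in the gas phase. The geometry's own level gives a reaction energy that comes to -26.6 kcal/mol in electronic energy between the minima at the two ends of the path at B3LYP-D3(BJ)/def2-SVP in the gas phase.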